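`CC(C)O/[CH:4]=[CH:8]\[CH2:2][O:9][C:5]#[N:1]>>CC(C)O[C@@H:4]([CH:8]=[CH2:2])[N:1]=[C:5]=[O:9]`

`c1ccc(O/[CH:4]=[CH:8]\[CH2:2][O:9][C:5]#[N:1])cc1>>c1ccc(O[C@@H:4]([N:1]=[C:5]=[O:9])[CH:8]=[CH2:2])cc1`

One class holds both reactions shown: taken from left to right as drawn, either one is a [3,3]-sigmatropic rearrangement of an allylic cyanate or thiocyanate to an isocyanate or isothiocyanate.

The isopropoxy member and the phenoxy member share one labelled chain of atoms. On the left-hand side of each stands an allylic cyanate: N1 is triply bonded to C5, C5 is joined to O9, O9 to the methylene carbon C2, C2 to C8, and C8 by a double bond to C4. On the right-hand side of each stands an allylic isocyanate: C4 bears N1, the atoms N1, C5 and O9 form a linear-drawn unit with two double bonds, and C8 and C2 form a vinyl group on C4. The right-hand side has the new bond N1-C4, which is absent on the left-hand side, and the bond O9-C2 is lost. C2-C8 rises to a double bond, and C8-C4 drops to a single bond. C5-O9 rises to a double bond, and N1-C5, drawn triple on the left-hand side, is drawn double on the right-hand side. One group is changed: an isopropoxy group in the isopropoxy member, a phenoxy group in the phenoxy member, each attached through its own oxygen atom. On both sides this group sits directly on C4, an atom whose bonds change.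

The four numbers rest on the structures optimised in the gas phase; the level B3LYP-D3(BJ)/def2-SVP and electronic energy are common to the four reaction energies; a reaction energy is, for both members, the difference between the reactant and the product, each at its lowest located minimum, left-hand side subtracted from right-hand side; a difference of 1.0 kcal/mol or less is too close to call; above that, the lower reaction energy is the more negative or less positive one.

The isopropoxy member's reaction energy in the gas phase amounts to -25.0 kcal/mol, the phenoxy member's to -27.5 kcal/mol, so that the phenoxy member lies 2.5 kcal/mol lower.

In a conductor-like polarizable continuum model of toluene the isopropoxy member shows a reaction energy of -23.2 kcal/mol, the phenoxy member one of -25.9 kcal/mol; the difference comes to 2.7 kcal/mol, and the lower value belongs to the phenoxy member.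

Subtracting the isopropoxy member's reaction energy from the phenoxy member's gives the energy of a formal exchange: the phenoxy member's reaction forwards, the isopropoxy member's backwards.

The shifts from the gas phase to the conductor-like model of toluene are +1.8 kcal/mol (the isopropoxy member) and +1.6 kcal/mol (the phenoxy member); with its sign, the difference is -2.5 kcal/mol before and -2.7 kcal/mol after the change, 0.2 kcal/mol apart.

For 205 pairs from 147 reactions of the class, a reaction energy shifts by 1.5 kcal/mol in the median, a difference by 0.2 kcal/mol (sizes only); eight in ten differences change by 0.5 kcal/mol at most; a lower member can be named in the gas phase in 151 pairs: in the conductor-like model of toluene the same member is lower in 143, the other in none, and the call is too close in 8; this pair is part of that count.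

Given a further pair from this class, carry the difference in the gas phase over unchanged; eight times out of ten the difference in the conductor-like model of toluene lies within 0.5 kcal/mol of that; in 143 of the 151 ranked pairs the lower member stays the same; single reaction energies are shifted at least twice as much, 1.5 kcal/mol against 0.2 kcal/mol in the median; the accuracy of the continuum model is not what these counts test.

Held against that rule, this pair's difference changes by 0.2 kcal/mol, within the rule's 0.5 kcal/mol; and the phenoxy member keeps the lower reaction energy from the gas phase to the conductor-like model of toluene.

How often such an estimate holds was counted on some computed cases of the class; for further cases it may hold less often.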